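The forecaster thought first of the two reacting ends in `[CH2:4]=[S+:6][O-:2].c1coc([C:1]2=[CH:5]CCC2)n1>>c1coc([C@@:1]23CCC[C@@H:5]2[CH2:4][S:6][O:2]3)n1`.

The step drawn here, read from left to right, is a 1,3-dipolar cycloaddition of a sulfine (a thiocarbonyl oxide) to an alkene.

Partner A is `[CH2:4]=[S+:6][O-:2]`, which bears O2, C4 and S6, and partner B is `[CH:5]1=[C:1](c2ncco2)CCC1`, which bears C1 and C5.

I read the drawing before anything else. In partner A, S6 sits between C4 and O2. Partner A has no other heavy atoms. O2 carries the formal negative charge and S6 the formal positive charge. In partner B, C1 carries the oxazolyl group and no hydrogen. C5 carries one hydrogen. Both atoms belong to a five-membered carbon ring. Two bonds form: C4-C5 and O2-C1. The C5-C1 double bond drops to a single bond. The C4-S6 double bond drops to a single bond as well. The formal charges disappear in the drawn product. A new five-membered ring of C4, C5, C1, O2 and S6 closes. It shares C1 and C5 with the old carbon ring. I commit to that reading and move on to the forecast.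

The forecaster judged the two ends of partner A to be very different. It reasoned that C4 would carry nucleophilic character and that O2 would be the electronegative, less polarizable site. The forecaster pictured C1 as the substituted carbon and C5 as the accessible one. It expected C4 to engage C5 while C1 would wait for the oxygen. It reasoned that the heteroaryl group would stabilize positive character at C1 during that wait. The forecaster concluded that C4-C5 would be clearly more advanced than O2-C1 at the transition state, and it guessed a length for each. The forecaster expected a strongly exergonic step with partial loss of pi bonding, and it inferred that the transition state should sit early. The forecaster reasoned that bringing two molecules together would carry an entropic cost and that this cost would add to the free-energy barrier.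

Now I go to the calculation, one item at a time. I start at the saddle point. It has a single imaginary frequency of 387i cm-1.

I take the carbon-carbon contact now. The optimised structure has C4-C5 at 2.09 Å at the transition state. The forecast of 2.20 Å for C4-C5 came out 0.11 Å too long, which counts as a hit. The finished ring has C4-C5 at 1.55 Å at the product end of the path.

Next I take the contact at oxygen. The saddle point has O2-C1 at 2.69 Å at the transition state. The forecast of 2.55 Å for O2-C1 came out 0.14 Å too short, which counts as a hit. The finished ring has O2-C1 at 1.43 Å at the product end of the path.

How far has each bond come? Charges are IAO charges and bond orders are Wiberg bond orders in the IAO basis, at B3LYP-D3(BJ)/def2-SVP. At the saddle point I read C4-C5 with a bond order of 0.45 at the transition state and O2-C1 with a bond order of 0.13. The bonds of the old framework stand at C4-S6 with a bond order of 1.32, C5-C1 with a bond order of 1.40 and S6-O2 with a bond order of 1.20. C4-C5 stands at 44% of its change in bond order. O2-C1 stands at 12% of its change in bond order. On average the two forming bonds stand at 28% of their change in bond order. On the position of the saddle point, the blind forecast that the transition state would be early holds: the transition state is early. C4-C5 is further along than O2-C1 at the transition state. The path runs in two stages through a single transition state, with no minimum between them. I check the imaginary mode too: C4-C5 makes up 95% of the stretching of the two forming bonds in the imaginary mode, and O2-C1 makes up 5% of the stretching of the two forming bonds in the imaginary mode.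

What about the flow of charge? Partner B has given up 0.09 e of charge at the transition state, and partner A has taken up 0.09 e of charge at the transition state. I turn to the frontier orbitals. The gap from the HOMO of partner A to the LUMO of partner B at B3LYP-D3(BJ)/def2-SVP, 6.2 eV, is larger than the gap from the HOMO of partner B to the LUMO of partner A at B3LYP-D3(BJ)/def2-SVP, 3.7 eV.

Now the energies. The level is B3LYP-D3(BJ)/def2-TZVP//B3LYP-D3(BJ)/def2-SVP in the gas phase and the energies are given in free energy (harmonic, 1 atm), unless something else is named; a barrier is counted from the separated molecules. Both partners must bend to reach the saddle point. The electronic distortion energy of partner B at B3LYP-D3(BJ)/def2-SVP in the gas phase, 9.6 kcal/mol, is smaller than that of partner A, 11.9 kcal/mol. Against that cost stands an electronic interaction energy of -20.2 kcal/mol between the two distorted partners at the transition state at B3LYP-D3(BJ)/def2-SVP in the gas phase. For the whole step I have a -6.9 kcal/mol reaction energy in free energy (harmonic, 1 atm) between the separate, relaxed molecules of the two sides at B3LYP-D3(BJ)/def2-TZVP//B3LYP-D3(BJ)/def2-SVP in the gas phase.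

One question remains: how high is the saddle point? Keeping the structures of the saddle point and of the minima on both sides as B3LYP-D3(BJ)/def2-SVP gave them, the barrier in free energy (harmonic, 1 atm) above the separated molecules in the gas phase is 15.8 kcal/mol at B3LYP-D3(BJ)/def2-SVP, 26.5 kcal/mol at M06-2X/def2-TZVP, 22.4 kcal/mol at PBE0-D3(BJ)/def2-TZVP, 27.4 kcal/mol at ωB97M-V/def2-TZVP and 23.2 kcal/mol at B3LYP-D3(BJ)/def2-TZVP. The blind forecast of 26.0 kcal/mol for the barrier in free energy (harmonic, 1 atm) above the separated molecules at B3LYP-D3(BJ)/def2-TZVP//B3LYP-D3(BJ)/def2-SVP in the gas phase came out 2.8 kcal/mol too high. For steps of this kind the more reliable ωB97M-V/def2-TZVP puts the reaction energy about 10 kcal/mol lower than B3LYP-D3(BJ)/def2-TZVP does, which would make it about -17 kcal/mol in free energy for this step.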